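Which groups sit on the reacting atoms of `C[C:4](C[N:9](C)[C:7](N)=O)=[O:6]>>C[C:4]1([O:6][C:7](N)=O)C[N:9]1C`? C4 is a ketone carbon: it bears a methyl group and a methylene group, and its double bond goes to O6. That methylene group links C4 to N9, which bears a methyl group of its own. N9 is also joined to C7, the carbonyl carbon of a urea unit, and C7 carries a primary amino group and a carbonyl oxygen. The reactant is thus a ketone and a urea in one neutral molecule, with a single methylene group between C4 and N9.

Steps of two public data sets, computed anew, with the same pattern of forming, breaking and order-changing bonds between the same elements make up its class.

Which atoms take part in the change? There are four: C4, O6, C7 and N9. At the saddle point these reacting atoms form a ring of four atoms.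

Which bonds change between them? N9-C4 forms, a new bond between the two atoms that flank the methylene group. C7-O6 forms, a new bond from the ketone oxygen to the urea carbon. N9-C7 breaks, and C4-O6 drops to a single bond. Two bonds therefore form and one breaks, all in the same step.

What is new in the product `C[N:9]1C[C:4]1(C)[O:6][C:7](N)=O`? It holds a three-membered ring, an aziridine, made of C4, N9 and the methylene carbon. C4 now bears O6 in place of its double bond, and O6 carries the carbonyl unit of C7, so a carbamate group stands on the ring carbon. N9 keeps its methyl group.

Both barriers are electronic energies in the gas phase, counted from the minimum at the reactant end of the path, on geometries from B3LYP-D3(BJ)/def2-SVP.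

Between M06-2X/def2-TZVP and ωB97M-V/def2-TZVP this step's barrier moves by +0.5 kcal/mol: from 60.8 kcal/mol to 61.3 kcal/mol.

Of its class 96 steps are computed alike: for them that move has a median of -0.6 kcal/mol, and eight of ten lie between -2.4 kcal/mol and +0.5 kcal/mol: this step lies at the upper edge of that span.

What to allow for on a next step of this class computed alike: 1.8 kcal/mol around the barrier at M06-2X/def2-TZVP with the class's median added, as in eight of ten or more of these steps.

For this step the sum is 60.2 kcal/mol and the barrier at ωB97M-V/def2-TZVP 61.3 kcal/mol: 1.1 kcal/mol apart, within the allowance; without the median added the miss is 0.5 kcal/mol; this step is itself among the 96 steps counted.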